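What happens to the atoms in this step, and how high is its barrier?

Start from the drawing, `C[C:6]1=[CH:1][CH2:12][CH2:11][CH:10]=[C:7]1F.CN1C(=O)[CH:5]=[CH:13]C1=O>>C[c:6]1[cH:1][cH:12][cH:11][cH:10][c:7]1F.CN1C(=O)[CH2:5][CH2:13]C1=O`, and look at what sits on and next to the reacting atoms. As drawn, from left to right, this step is a transfer of two hydrogens from a dihydroarene to an alkene, drawn as one step.

The dihydroarene is a six-membered carbon ring. C12 and C11 are its two neighbouring methylene carbons, each carrying two hydrogens, and H12 on C12 and H11 on C11 are the pair that changes partner. Next to C12 stands C1, which carries one hydrogen and is double-bonded to C6, and C6 bears a methyl group. Next to C11 stands C10, which carries one hydrogen and is double-bonded to C7, and C7 bears fluorine. C6 and C7 are bonded to each other, and that closes the ring.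

The alkene is a five-membered ring in which a nitrogen bearing a methyl group stands between two carbonyl groups. Its reacting carbons, C5 and C13, are joined by a double bond; each carries one hydrogen and each is bonded to a carbonyl carbon.

Now the changes. H12-C12 breaks and H12-C5 forms; C11-H11 breaks and H11-C13 forms. C5-C13 drops to a single bond, and C5 and C13 each now bear two hydrogens. C12-C11 gains double-bond character, as do C12-C1 and C11-C10: the six ring carbons now form a benzene ring, in which C12 and C11 each bear one hydrogen.

One level throughout, B3LYP-D3(BJ)/def2-SVP, gas phase, geometries and harmonic frequencies included; in this class two molecules meet at the saddle point; each barrier is taken from the separated molecules. At absolute zero the vibrations still hold energy, the zero-point energy; its change up to the saddle point corrects the electronic barrier. With zero-point energy the barrier of this step reads 10.8 kcal/mol, in electronic energy 14.3 kcal/mol: they differ by the correction, -3.5 kcal/mol. In the 50 steps counted for this class the median correction is -3.1 kcal/mol, four in five from -3.6 kcal/mol to -2.4 kcal/mol; this step's correction lies inside that range. Once 3.1 kcal/mol was taken off, the electronic barrier came within the margin, 0.7 kcal/mol, of the barrier with zero-point energy in at least four of five counted steps; estimate a further step likewise. Applied here the rule yields 11.2 kcal/mol, the calculation 10.8 kcal/mol; that leaves 0.4 kcal/mol, which is inside the margin. With the geometries unchanged, a better level, ωB97M-V/def2-TZVP, gives this step an electronic barrier of 26.4 kcal/mol.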